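In the step `N[C:5](=[O:8])[C@H:2](O)[NH2:4]>>N[C:5]1([NH2:4])[O:8][C@@H:2]1O`, C2 carries a hydrogen, a hydroxy group and the amino nitrogen N4, and next to it stands the amide carbon C5, which holds the carbonyl oxygen O8 and a second amino group. Its class: steps of two public data sets, computed anew, in which bonds between the same elements form, break and change their order in the same pattern. The reactant is a primary amide whose alpha carbon C2 bears both a nitrogen and an oxygen beside its hydrogen. Neither structure carries a formal charge. Four atoms take part in the changes: C2, N4, C5 and O8. The hydroxy group and the hydrogen on C2, the amino group already on C5 and the two hydrogens on N4 all stay where they are, and the single bond between C2 and C5 stays as well. On the nitrogen side, C2-N4 breaks and C5-N4 forms, which carries the amino group of N4 from C2 across to C5. On the oxygen side, C5-O8 drops to a single bond and C2-O8 forms. Each of the two carbons has four bonds on both sides of the arrow: C2 exchanges N4 for O8 as a neighbour, and C5 exchanges its second bond to O8 for a bond to N4. At the saddle point the reacting atoms form a ring of four atoms. The product is an oxirane, whose ring of three atoms consists of C2, C5 and O8; C5 now bears two amino groups, and C2 keeps its hydroxy group and hydrogen. On geometries from B3LYP-D3(BJ)/def2-SVP throughout: electronic energies in the gas phase, with barriers from the minimum at the reactant end of the path. From B3LYP/def2-SVP to B3LYP-D3(BJ)/def2-SVP this step's barrier goes from 79.1 kcal/mol to 79.1 kcal/mol: by 0.0 kcal/mol. In its class, 96 steps computed alike, the same change comes to -0.3 kcal/mol in the median and to between -1.0 kcal/mol and +0.2 kcal/mol in eight of ten: this step lies inside that span. A small median move, -0.3 kcal/mol: what counts on a next step of this class computed alike is the allowance, 0.7 kcal/mol around the barrier at B3LYP/def2-SVP with the median added: it held in eight of ten or more of these steps. On this step itself 79.1 kcal/mol with the median added gives 78.8 kcal/mol, 0.3 kcal/mol from the 79.1 kcal/mol at B3LYP-D3(BJ)/def2-SVP: within that allowance; with nothing added the two barriers lie 0.0 kcal/mol apart; this step is one of the 96 steps counted.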